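Read the groups off the drawing: `N#C[C:1]([CH:6]=[CH2:5])=[CH2:3].C[C:2](c1ccco1)=[S:7]>>C[C@@:2]1(c2ccco2)[CH2:5][CH:6]=[C:1](C#N)[CH2:3][S:7]1`. A cyano group sits on C1, an inner carbon of the diene. On the other partner, a methyl group and a furan ring sit on C2, the carbon of the carbon-sulfur double bond.

The step drawn here, read from left to right, is a hetero-Diels-Alder reaction of a diene with a thiocarbonyl compound.

The diene is `[CH2:5]=[CH:6][C:1](=[CH2:3])C#N`, a chain of four carbons running C3, C1, C6, C5, with an unsubstituted methylene group at each end. C3 is the end next to the cyano-bearing C1, and C5 is the end on the far side of C6. The thiocarbonyl compound is `C[C:2](=[S:7])c1ccco1`, a thioketone whose sulfur is S7. The right-hand side holds one molecule, `C[C@@]1(c2ccco2)CC=C(C#N)CS1`, with a ring of six atoms: five carbons and one sulfur.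

Two new bonds close that ring. C5-C2 forms between the far end of the diene and the thiocarbonyl carbon, and C3-S7 forms between the end beside the cyano group and the sulfur. No bond breaks outright. C2-S7 drops to a single bond, as do C1-C3 and C5-C6. C6-C1 rises to a double bond, the one double bond of the new ring, and the cyano group now stands on one of its carbons. C2 carries four single bonds on the product side and is drawn as a stereocentre of one configuration.

Throughout this class two molecules become one; for both reaction energies the reactant side's energy is taken off the product side's: a difference between the separate, relaxed molecules of the two sides; energies, geometries and harmonic frequencies alike come from B3LYP-D3(BJ)/def2-SVP, gas phase; free energies are for ideal gases at 298.15 K, each species at 1 atm; the entropy term of a correction is minus that temperature times the change of entropy, so a loss of entropy gives it a plus sign. This step's reaction energy is -33.7 kcal/mol in electronic energy and -15.6 kcal/mol in free energy: a correction of +18.1 kcal/mol. By itself the entropy term is +15.1 kcal/mol: of two molecules' translation and rotation only one molecule's is left in the product; the remaining +3.0 kcal/mol of the correction comes from zero-point energy and thermal enthalpy. Taking every class together, over 30,148 computed steps in which two molecules become one, none larger than 28 non-hydrogen atoms, +18.1 kcal/mol is the median correction, and from +16.0 kcal/mol to +19.8 kcal/mol lie four in five; without a class to go by, the rule by the count of molecules gives the estimate: the electronic reaction energy plus 18.1 kcal/mol, with a margin of 2.1 kcal/mol. The margin is too narrow for some kinds of joining, though, whose correction is only about 15 kcal/mol. +17.9 kcal/mol is the median correction of 160 counted steps of this one class; four in five of them lie from +16.9 kcal/mol to +18.9 kcal/mol; this step lies inside that range. The class's rule gives a further step's reaction energy in free energy as its electronic reaction energy plus 17.9 kcal/mol, and its margin is 1.0 kcal/mol (how far that range reaches from its median: at least four in five of the counted steps stay within that margin); it is the correction's spread that the margin measures: how accurate the reaction energy is at this level is another matter. On this step the rule by the count of molecules gives -15.6 kcal/mol, which is the computed value to the tenth. With the class's median instead, -33.7 kcal/mol plus 17.9 kcal/mol makes -15.8 kcal/mol, 0.2 kcal/mol away from the computed -15.6 kcal/mol, inside the class's margin of 1.0 kcal/mol; the nearer estimate is the one by the count of molecules.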